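`C[Si-:2](C)[S@H+:4]CCC1CCC1`

Two methyl groups sit on the silicon atom Si2, and the neighbouring sulfur atom S4 carries H4 and a chain of two methylene carbons that ends at a cyclobutane ring of four carbons, in the reaction as drawn: `C[Si-:2](C)[S@H+:4]CCC1CCC1>>C[SiH:2](C)[S:4]CCC1CCC1`.

The step drawn here, read from left to right, is a shift of a hydrogen from sulfur to silicon in the Lewis adduct of a silylene with a single thiol molecule, the second half of the insertion into the S-H bond, computed in the gas phase.

In the reactant, Si2 has three bonds, to its two methyl carbons and to S4, and it bears a formal negative charge. It carries no hydrogen. S4 also has three bonds, to Si2, to H4 and to the chain, and it bears a formal positive charge. Its three substituents differ from one another, and S4 is drawn as a stereocentre. In the step, Si2-H4 forms and S4-H4 breaks, as H4 passes from S4 to Si2. In the product, Si2 has four bonds, to the two methyl carbons, to S4 and to the former H4. S4 has two bonds, to Si2 and to the chain, and it is drawn with no stereo mark. Neither atom bears a formal charge in the product.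

No structure was relaxed in a solvent model: each such model acts on the gas-phase geometries as they are; the zero of every barrier is the reactant at its lowest located minimum; the level is B3LYP-D3(BJ)/def2-SVP throughout, and the kind of energy is electronic. For this step the calculation gives a barrier of 9.1 kcal/mol in the gas phase and of 11.0 kcal/mol in a conductor-like polarizable continuum model of toluene, and the shift is +1.9 kcal/mol. Looking at all 141 counted steps of this class, the median of the shifts is +2.0 kcal/mol, and +1.5 kcal/mol to +2.4 kcal/mol is the span of eight in ten; this step, itself counted, lies within that span. Turning to a further step of this class, the barrier in the gas phase plus 2.0 kcal/mol serves as the estimate of the one in the conductor-like model of toluene; the margin on that is 0.5 kcal/mol (so far does the span reach from its median); what the margin covers is the shift's spread among the counted steps, not a model's error. With this step's own numbers the rule reads 9.1 kcal/mol plus 2.0 kcal/mol, or 11.1 kcal/mol, and the calculation in the conductor-like model of toluene has 11.0 kcal/mol, and that leaves 0.1 kcal/mol, inside the margin; the barrier in the gas phase, left as it is, lies 1.9 kcal/mol from the value computed in the conductor-like model of toluene.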